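Which groups sit on the reacting atoms? The step as drawn is `CC/[N:7]=[C:9](\C)[O:6][C:8](=O)c1cccc(C#N)c1>>CC[N:7]([C:9](C)=[O:6])[C:8](=O)c1cccc(C#N)c1`. On the left, N7 carries an ethyl group and is double-bonded to C9. C9 carries a methyl group and O6, and O6 leads on to the carbonyl carbon C8, which bears a benzene ring with a cyano group in the meta position. On the right, N7 is bonded to the ethyl group, to C9 and to C8.

As drawn, from left to right, this step is a Mumm rearrangement.

Which bonds change? N7-C8 forms and O6-C8 breaks. C9-O6 rises to a double bond, and C9-N7 drops to a single bond.

What would one expect from these structures? The forecaster pictured a ring of N7, C9, O6 and C8 at the transition state. It thought that closing this ring should cost energy. The forecaster judged that the geometry of the carbon-nitrogen double bond should aim the lone pair of N7 at C8. It argued that the cyano group should make C8 more electrophilic. The forecaster concluded that the transfer should be accessible but that the ring should keep it above a typical addition step. For the energy of the whole step, the forecaster argued that both carbonyls of the product should share conjugation with N7. It reasoned that a carbon-oxygen double bond in place of a carbon-nitrogen double bond should make the step downhill.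

How high is the saddle point? Unless the sentence names something else, read every energy as electronic energy at ωB97M-V/def2-TZVP on geometries from B3LYP-D3(BJ)/def2-SVP in the gas phase and every barrier as measured from the reactant at its lowest located minimum. The bare saddle point has a barrier that comes to 20.8 kcal/mol above the reactant at its lowest located minimum, in electronic energy at ωB97M-V/def2-TZVP//B3LYP-D3(BJ)/def2-SVP in the gas phase. The blind forecast of 27.0 kcal/mol for the barrier in electronic energy above the reactant at its lowest located minimum at ωB97M-V/def2-TZVP//B3LYP-D3(BJ)/def2-SVP in the gas phase came out 6.2 kcal/mol too high.

What happens to that number as terms are added? Zero-point energy is the vibrational energy that a molecule keeps even at absolute zero. With this term included, the step has a barrier that comes to 19.7 kcal/mol above the reactant at its lowest located minimum, in electronic energy with zero-point energy at ωB97M-V/def2-TZVP//B3LYP-D3(BJ)/def2-SVP in the gas phase. Enthalpy brings a barrier that comes to 19.5 kcal/mol above the reactant at its lowest located minimum, in enthalpy at ωB97M-V/def2-TZVP//B3LYP-D3(BJ)/def2-SVP in the gas phase.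

And free energy? The first treatment gives a barrier that comes to 20.0 kcal/mol above the reactant at its lowest located minimum, in free energy (harmonic, 1 atm) at ωB97M-V/def2-TZVP//B3LYP-D3(BJ)/def2-SVP in the gas phase. Going from electronic energy to free energy (harmonic, 1 atm) at B3LYP-D3(BJ)/def2-SVP in the gas phase moves the barrier, counted from the reactant at its lowest located minimum, by 0.8 kcal/mol: the two values count as about the same. The treatment of low modes comes next, with a barrier that comes to 19.9 kcal/mol above the reactant at its lowest located minimum, in free energy (low modes after Grimme, 1 atm) at ωB97M-V/def2-TZVP//B3LYP-D3(BJ)/def2-SVP in the gas phase.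

Does the standard state matter? The harmonic treatment now gives a barrier that comes to 20.0 kcal/mol above the reactant at its lowest located minimum, in free energy (harmonic, 1 M) at ωB97M-V/def2-TZVP//B3LYP-D3(BJ)/def2-SVP in the gas phase. The low-mode treatment gives a barrier that comes to 19.9 kcal/mol above the reactant at its lowest located minimum, in free energy (low modes after Grimme, 1 M) at ωB97M-V/def2-TZVP//B3LYP-D3(BJ)/def2-SVP in the gas phase.

Where does the step lead? The path ends with a -15.9 kcal/mol reaction energy between the minima at the two ends of the path, in electronic energy at ωB97M-V/def2-TZVP//B3LYP-D3(BJ)/def2-SVP in the gas phase. The geometry method gives a -17.4 kcal/mol reaction energy between the minima at the two ends of the path, in electronic energy at B3LYP-D3(BJ)/def2-SVP in the gas phase. The step also has a -13.2 kcal/mol reaction energy between the reactant and the product, each at its lowest located minimum, in electronic energy at ωB97M-V/def2-TZVP//B3LYP-D3(BJ)/def2-SVP in the gas phase. The blind forecast of -17.0 kcal/mol for the reaction energy in electronic energy between the reactant and the product, each at its lowest located minimum at ωB97M-V/def2-TZVP//B3LYP-D3(BJ)/def2-SVP in the gas phase came out 3.8 kcal/mol too low.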